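In `C[C:7]#[N+:5][O-:8].CC/[CH:9]=[CH:2]/[N+](=O)[O-]>>CC[C@@H:9]1[O:8][N:5]=[C:7](C)[C@H:2]1[N+](=O)[O-]`, the bonds that have to be made are C7-C2 and O8-C9, and no bond has to be broken outright. The step drawn here, read from left to right, is a 1,3-dipolar cycloaddition of a nitrile oxide to an alkene. The left side holds two molecules. In the nitrile oxide, C7 carries a methyl group and is triply bonded to N5; N5 bears a formal positive charge and is singly bonded to O8, which bears a formal negative charge. The alkene has its double bond between C2 and C9, drawn E: C2 bears the nitro group and one hydrogen, and C9 bears the ethyl group and one hydrogen. The right side holds one molecule, a five-membered ring that runs from O8 through N5, C7, C2 and C9 back to O8. The new bond C7-C2 joins the nitrile oxide's carbon to the nitro-bearing carbon, and the new bond O8-C9 joins its oxygen to the ethyl-bearing carbon. In the ring, C7-N5 drops to a double bond and C2-C9 drops to a single bond. The formal charges on N5 and O8 are gone from the product, where C2 and C9 are both drawn as stereocentres. Electronic energies in the gas phase are used throughout; by reaction energy is meant the difference between the separate, relaxed molecules of the two sides; both levels are run on one set of geometries, from B3LYP-D3(BJ)/def2-SVP. This step's reaction energy reads -43.3 kcal/mol at M06-2X/def2-TZVP and -47.7 kcal/mol at ωB97M-V/def2-TZVP: the reaction energy shifts by -4.4 kcal/mol. Within the class, over 1,539 counted steps, the shift has its median at -4.3 kcal/mol; -5.1 kcal/mol to -3.3 kcal/mol holds eight of ten; this step, one of those counted, lies inside that span. For a further step in this class, its reaction energy at M06-2X/def2-TZVP less 4.3 kcal/mol stands for the one at ωB97M-V/def2-TZVP, with a margin of 1.0 kcal/mol, as far as that span reaches from the median; that margin is on the change of level alone. For this step the rule yields -43.3 kcal/mol less 4.3 kcal/mol, that is -47.6 kcal/mol, where ωB97M-V/def2-TZVP gives -47.7 kcal/mol; the difference, 0.1 kcal/mol, is inside the margin.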